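Bonds to make and break, read off `C[C:8](=[CH2:7])[CH-:3][N+:1]#[C:9]c1ccc(C#N)cc1>>C[C:8]1=[CH:3][N:1]=[C:9](c2ccc(C#N)cc2)[CH2:7]1`: C9-C7 forms, the triple bond C9-N1 drops to a double bond, C8-C7 drops to a single bond, C3-C8 rises to a double bond, and no bond breaks outright. The starting molecule is an open chain with formal charges on two neighbouring atoms, minus on C3 and plus on N1, and its net charge is zero. C3 holds one hydrogen and is joined to C8. C8 carries a methyl group, and C7, at one end of the chain, is a methylene carbon. At the other end stands C9, which carries a phenyl ring with a cyano group in the para position. The product is a neutral five-membered ring with one nitrogen in it. What is new there is the link between the two chain ends: C7 now sits as a ring methylene between C8 and C9, and C3 and N1 carry no formal charge.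

This reaction's class has a card (a summary in numbers, counted over reactions of one class), which rests on 53 reactions of our own computing; each is, as drawn, a 1,5-electrocyclisation of a C-vinyl nitrile ylide; without exception they start from a nitrile ylide with a prop-1-en-2-yl group on the carbanion carbon and a carbon group on the nitrile carbon, a C-vinyl nitrile ylide with methyl on the nitrile carbon and a group on the inner carbon of the vinyl group or a C-vinyl nitrile ylide with a para-substituted phenyl ring on the nitrile carbon. The setting: electronic energy, ωB97M-V/def2-TZVP//B3LYP-D3(BJ)/def2-SVP, the gas phase; a barrier is measured from the minimum at the reactant end of the path. The barriers on the card centre on a median of 9.9 kcal/mol and, for eight of ten, stay between 9.1 kcal/mol and 10.8 kcal/mol. Estimating each member by the median of all the others gives a mean absolute error of 0.6 kcal/mol, and 100% of the members come out within two kcal/mol. For this reaction, left out of the count, the card says 9.9 kcal/mol. The barrier that the calculation finds for this reaction is 9.2 kcal/mol. Of the card's barriers eight in ten fill a range, and this one lies at its lower edge, within 0.1 kcal/mol of that end. The estimate stands 0.7 kcal/mol too high, which is about as large as the 0.6 kcal/mol that the card errs by on the mean. At the saddle point, in eight of ten of the card's reactions C9-C7 measures between 2.43 Å and 2.46 Å; the card's estimate is 2.45 Å, the calculated length 2.46 Å.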